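What barrier does the calculation give for this step, and where does the step stand among the steps of its kind? At the reacting atoms, the drawing `C[CH3:8].[H]/N=[C:4](/C)[N:2](C)N>>C[NH:2]N.[H]/N=[C:4](/C)[CH2:8]C` shows these groups: in ethane, `C[CH3:8]`, C8 carries a methyl group and three hydrogens, one of them H8, and in the partner `[H]/N=[C:4](/C)[N:2](C)N`, C4 carries a methyl group, a double bond to an imine nitrogen with one hydrogen, and a single bond to N2, while N2 carries a methyl group and an amino group. The steps classed with this one are steps that start from two molecules, taken from a public data set and computed anew; they share one pattern of bonds with it: a carbon-carbon bond forms, a hydrogen-nitrogen bond forms, a carbon-hydrogen bond breaks and a carbon-nitrogen bond breaks. The sorting looks at the changing bonds and at which of them share an atom, at nothing beyond in the molecules; the members hold up to 10 non-hydrogen atoms. Ethane is a saturated hydrocarbon, and the bond it loses is C8-H8, which breaks. In the other molecule the N2-C4 bond breaks, the single bond that joins the hydrazine unit to the imine carbon. The two atoms freed from the N2-C4 bond each take one of the two atoms freed from the C8-H8 bond: C4-C8 forms and N2-H8 forms in the same step. At the saddle point C4, N2, H8 and C8 are a ring of four atoms. New in the products are an ethyl group on C4, in the imine `[H]/N=C(/C)CC`, and a hydrogen on N2, in methylhydrazine `CNN`. Geometries from B3LYP-D3(BJ)/def2-SVP; on them electronic energies in the gas phase, barriers from the separated molecules. This step's barrier is 79.0 kcal/mol at B3LYP-D3(BJ)/def2-SVP and 81.9 kcal/mol at ωB97M-V/def2-TZVP: it moves by +2.9 kcal/mol. The class's own record, 130 steps computed alike: a median move of +4.6 kcal/mol, eight of ten from +3.1 kcal/mol to +6.4 kcal/mol: this step lies under the lower end of that span. Take the barrier at B3LYP-D3(BJ)/def2-SVP of a next step computed alike and add the median of its class; the barrier at ωB97M-V/def2-TZVP should lie within 1.8 kcal/mol of that: the sum lay that near in eight of ten or more of the steps counted. Left as it stands, this step's 79.0 kcal/mol at B3LYP-D3(BJ)/def2-SVP lies 2.9 kcal/mol from its barrier at ωB97M-V/def2-TZVP; with the median added the sum reads 83.6 kcal/mol and misses by 1.7 kcal/mol: within the allowance; the allowance is the longer of the span's two sides from the median, so a step beyond the end nearer the median can still lie within the allowance. This step belongs to the 130 steps counted.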